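I take the step as drawn: `COC(=O)[N-:6][N+:3](C)=[CH2:1].O=C(C(F)(F)F)[CH:2]=[CH2:5]>>COC(=O)[N:6]1[N:3](C)[CH2:1][C@@H:2](C(=O)C(F)(F)F)[CH2:5]1`.

The forecaster thought of donation before anything else. It reasoned that the dipole should be electron-rich at its ends and that the alkene should be strongly electron-poor. It argued that the carbonyl and the trifluoromethyl group should pull density from both alkene carbons.

The step drawn here, read from left to right, is a 1,3-dipolar cycloaddition of an azomethine imine to an alkene.

Partner A is `[CH2:1]=[N+:3](C)[N-:6]C(=O)OC`, which bears C1, N3 and N6, and partner B is `[CH2:5]=[CH:2]C(=O)C(F)(F)F`, which bears C2 and C5.

I read the drawing before I touch a number. N3 stands in the middle of partner A, with a formal positive charge and a methyl group. C1 is the methylene end on one side of it. N6 is the other end, with a formal negative charge and a methoxycarbonyl group. In partner B, C2 carries the trifluoroacetyl group and C5 is the bare methylene end. Two bonds form: C1-C2 and N6-C5. C1-N3 drops to a single bond. C2-C5 drops to a single bond. The drawn ring runs N6, N3, C1, C2, C5 and back to N6, so it has five atoms. I commit to that list and go on.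

Now I follow the forecaster's line to its end. The forecaster expected donation from the dipole into the empty orbital of the alkene to govern the step. It reasoned that this donation would ease the climb from the complex. The forecaster judged that the saddle point would be early and reactant-like. It argued that little bond formation should be needed before ring closure would take over.

The forecaster expected the two new bonds to form unequally. It reasoned that the acyl group should delocalise the charge on N6 and make that atom a less eager partner. It argued that C1 should carry a large coefficient in the donor orbital and that C2 should have a sizeable share of the acceptor orbital. The forecaster concluded that C1-C2 would be the shorter bond at the saddle point and that N6-C5 would be the longer one. It also settled on a barrier figure from these same thoughts.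

I go to the geometry now, one bond at a time. The optimised saddle point has C1-C2 measuring 2.65 Å at the transition state.

The forecast of 2.15 Å for C1-C2 is 0.50 Å shorter than the calculated value.

The other forming bond is my next stop. The same structure has N6-C5 measuring 2.08 Å.

The forecast of 2.35 Å for N6-C5 is 0.27 Å longer than the calculated value. The forecast that C1-C2 would be the shorter forming bond at the saddle point does not hold: N6-C5 is the shorter one.

I want the end point for scale. The finished ring has C1-C2 measuring 1.57 Å at the product end of the path and N6-C5 measuring 1.47 Å.

Lengths alone leave me short of a measure of progress, so I need bond orders. The bond orders are of Wiberg's kind, in the IAO basis and the charges are IAO charges, at B3LYP-D3(BJ)/def2-SVP. I go back to the saddle point. The new bonds carry a bond order of 0.15 for C1-C2 at the transition state and a bond order of 0.36 for N6-C5. The two drawn double bonds stand at a bond order of 1.55 for C1-N3 and a bond order of 1.49 for C2-C5.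

How far has each new bond come? C1-C2 has made 13% of its change in bond order, and N6-C5 has made 31% of its change in bond order. The two forming bonds have made 22% of their change in bond order on average.

The blind forecast that the transition state would be early holds: this is an early transition state.

Charges are my next check, each atom at both points. On N6 I read a charge of -0.36 e on N6 at the reactant end of the path, then a charge of -0.28 e on N6 at the transition state. On C1 I read a charge of -0.17 e on C1 at the reactant end of the path, then a charge of -0.14 e on C1 at the transition state. Between the molecules, partner A has given up 0.19 e of charge at the transition state.

The energies come last. Energies are given in electronic energy at ωB97M-V/def2-TZVP//B3LYP-D3(BJ)/def2-SVP in the gas phase and a barrier is counted from the complex of the two partners, unless something else is named. I begin with the whole step, which has a reaction energy that comes to -42.7 kcal/mol in electronic energy between the minima at the two ends of the path at ωB97M-V/def2-TZVP//B3LYP-D3(BJ)/def2-SVP in the gas phase.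

What does a continuum medium do to the climb? For toluene, the barrier, counted from the separated molecules, moves by 0.3 kcal/mol on the way from the gas phase into the SMD (solvation model based on density) continuum model of toluene, at B3LYP-D3(BJ)/def2-SVP, in electronic energy: the two values count as about the same. For acetonitrile, the barrier, counted from the separated molecules, rises by 1.1 kcal/mol on the way from the gas phase into the SMD (solvation model based on density) continuum model of acetonitrile, at B3LYP-D3(BJ)/def2-SVP, in electronic energy.

One question remains, and it is how high the saddle point stands over the complex. On the geometries optimised at B3LYP-D3(BJ)/def2-SVP, the saddle point's and those of the minima on both sides, the barrier in electronic energy above the complex of the two partners in the gas phase comes to 1.1 kcal/mol at B3LYP-D3(BJ)/def2-SVP, 2.8 kcal/mol at B3LYP/6-31G(d), 3.0 kcal/mol at ωB97X-D/6-311+G(d,p), 3.7 kcal/mol at ωB97X-D/def2-TZVP and 2.9 kcal/mol at ωB97M-V/def2-TZVP.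

The blind forecast of 10.0 kcal/mol for the barrier in electronic energy above the complex of the two partners at ωB97M-V/def2-TZVP//B3LYP-D3(BJ)/def2-SVP in the gas phase lies 7.1 kcal/mol over the calculated value.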